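What is the barrier of the step `C[C-:5]([N+:7](c1cccnc1)=[CH2:6])/[CH:10]=[C:4](/C)[CH3:2]>>C/[C:5]([N:7](c1cccnc1)[CH3:6])=[CH:10]/[C:4](C)=[CH2:2]`, and in which kind of energy and from which zero should it be quoted?

The bond H2-C6 has to form and the bond H2-C2 has to break: H2 leaves the methyl carbon C2 and ends on the methylene carbon C6, which is bonded to N7. The rest of the chain answers in the same step. C2-C4 rises to a double bond, C4-C10 drops to a single bond, C10-C5 rises to a double bond, and N7-C6 drops to a single bond. The formal charges on N7 and C5 are gone in the product. The step drawn here, read from left to right, is a [1,6] shift of hydrogen from a methyl group, cis to the dipole on the far carbon of the vinyl group, to the methylene end of a vinyl azomethine ylide, giving an N-methyl-1-aminodiene.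

How high is the saddle point between these two structures? How does that height depend on the kind of energy? From which minimum does the count begin? Where does the step end?

Unless the sentence names something else, read every energy as electronic energy at ωB97M-V/def2-TZVP on geometries from B3LYP-D3(BJ)/def2-SVP in the gas phase and every barrier as measured from the reactant at its lowest located minimum.

Bare electronic energy comes first, and here the step has a barrier of 7.7 kcal/mol in electronic energy above the reactant at its lowest located minimum at ωB97M-V/def2-TZVP//B3LYP-D3(BJ)/def2-SVP in the gas phase. Zero-point energy comes next, with a barrier of 5.7 kcal/mol in electronic energy with zero-point energy above the reactant at its lowest located minimum at ωB97M-V/def2-TZVP//B3LYP-D3(BJ)/def2-SVP in the gas phase. Enthalpy is the following kind, and the step shows a barrier of 5.2 kcal/mol in enthalpy above the reactant at its lowest located minimum at ωB97M-V/def2-TZVP//B3LYP-D3(BJ)/def2-SVP in the gas phase. For the functional that supplied the geometries, the barrier, counted from the reactant at its lowest located minimum, falls by 2.5 kcal/mol when enthalpy takes the place of electronic energy at B3LYP-D3(BJ)/def2-SVP in the gas phase.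

The free energy of activation is the difference in Gibbs free energy between the transition state and the reactant, the quantity that enters the rate constant of transition state theory. The calculation places the step at a barrier of 5.7 kcal/mol in free energy (harmonic, 1 atm) above the reactant at its lowest located minimum at ωB97M-V/def2-TZVP//B3LYP-D3(BJ)/def2-SVP in the gas phase. With that same functional of the geometries, the barrier, counted from the reactant at its lowest located minimum, falls by 2.0 kcal/mol when free energy (harmonic, 1 atm) takes the place of electronic energy at B3LYP-D3(BJ)/def2-SVP in the gas phase. The treatment of low modes is the next choice, and it yields a barrier of 5.8 kcal/mol in free energy (low modes after Grimme, 1 atm) above the reactant at its lowest located minimum at ωB97M-V/def2-TZVP//B3LYP-D3(BJ)/def2-SVP in the gas phase. The standard state is the remaining choice, which brings a barrier of 5.7 kcal/mol in free energy (harmonic, 1 M) above the reactant at its lowest located minimum at ωB97M-V/def2-TZVP//B3LYP-D3(BJ)/def2-SVP in the gas phase for the harmonic treatment. For the other treatment of low modes it brings a barrier of 5.8 kcal/mol in free energy (low modes after Grimme, 1 M) above the reactant at its lowest located minimum at ωB97M-V/def2-TZVP//B3LYP-D3(BJ)/def2-SVP in the gas phase.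

From where is the count made? The path offers a second answer, and with it the step has a barrier of 4.4 kcal/mol in electronic energy above the minimum at the reactant end of the path at ωB97M-V/def2-TZVP//B3LYP-D3(BJ)/def2-SVP in the gas phase.

Where does the step lead? The path ends at the product `C=C(C)/C=C(/C)N(C)c1cccnc1`. The calculation finds a -32.8 kcal/mol reaction energy in electronic energy between the minima at the two ends of the path at ωB97M-V/def2-TZVP//B3LYP-D3(BJ)/def2-SVP in the gas phase. The step also shows a -28.3 kcal/mol reaction energy in electronic energy between the minima at the two ends of the path at B3LYP-D3(BJ)/def2-SVP in the gas phase.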